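The bonds to be made in `COCc1ccc([C:5]#[N+:2][S-:8])cc1.Br[C:7]#[CH:9]>>COCc1ccc(-[c:5]2[n:2][s:8][cH:9][c:7]2Br)cc1` are C5-C7 and S8-C9, and none has to break. C5 carries the benzene ring with its methoxymethyl group and is triply bonded to N2, which bears the formal positive charge. S8, bonded to N2, bears the formal negative charge. In the other molecule C7 carries the bromine, C9 carries the hydrogen, and the two carbons are triply bonded. In the product C5, N2, S8, C9 and C7 make up a five-membered ring, with the bromine still on C7.

The step drawn here, read from left to right, is a 1,3-dipolar cycloaddition of a nitrile sulfide to an alkyne.

Where was the saddle point of this step located? It and the minima on both sides were optimised at B3LYP-D3(BJ)/def2-SVP, and each further level below is a single point on those structures. Three questions are open. How high is the barrier at each level? What is the reaction energy at each? How far does each barrier stand from the one at the level of the geometry?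

What follows is electronic energy at B3LYP-D3(BJ)/def2-SVP in the gas phase wherever nothing else is named, with each barrier counted from the separated molecules.

How high is the barrier, then? The saddle point as optimised has a barrier of 7.6 kcal/mol in electronic energy above the separated molecules at B3LYP-D3(BJ)/def2-SVP in the gas phase. The first single point gives a barrier of 7.3 kcal/mol in electronic energy above the separated molecules at PBE0-D3(BJ)/def2-SVP//B3LYP-D3(BJ)/def2-SVP in the gas phase. Changing the basis set of that level gives a barrier of 9.0 kcal/mol in electronic energy above the separated molecules at PBE0-D3(BJ)/def2-TZVP//B3LYP-D3(BJ)/def2-SVP in the gas phase. Two further levels remain. One of them yields a barrier of 13.4 kcal/mol in electronic energy above the separated molecules at M06-2X/def2-TZVP//B3LYP-D3(BJ)/def2-SVP in the gas phase. The other stands at a barrier of 13.7 kcal/mol in electronic energy above the separated molecules at ωB97X-D/def2-TZVP//B3LYP-D3(BJ)/def2-SVP in the gas phase.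

What does the whole step amount to, from one side of the arrow to the other? The answer begins with a -82.8 kcal/mol reaction energy in electronic energy between the separate, relaxed molecules of the two sides at B3LYP-D3(BJ)/def2-SVP in the gas phase. The first single point has a -92.7 kcal/mol reaction energy in electronic energy between the separate, relaxed molecules of the two sides at PBE0-D3(BJ)/def2-SVP//B3LYP-D3(BJ)/def2-SVP in the gas phase. Its partner with the other basis set has a -92.7 kcal/mol reaction energy in electronic energy between the separate, relaxed molecules of the two sides at PBE0-D3(BJ)/def2-TZVP//B3LYP-D3(BJ)/def2-SVP in the gas phase. The third single point brings a -82.5 kcal/mol reaction energy in electronic energy between the separate, relaxed molecules of the two sides at M06-2X/def2-TZVP//B3LYP-D3(BJ)/def2-SVP in the gas phase. The fourth brings a -87.0 kcal/mol reaction energy in electronic energy between the separate, relaxed molecules of the two sides at ωB97X-D/def2-TZVP//B3LYP-D3(BJ)/def2-SVP in the gas phase.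

That leaves the distance of each barrier from the one at the level of the geometry, taken in the same order. For the first single point, going from B3LYP-D3(BJ)/def2-SVP to PBE0-D3(BJ)/def2-SVP//B3LYP-D3(BJ)/def2-SVP, in electronic energy in the gas phase, moves the barrier, counted from the separated molecules, by 0.3 kcal/mol, which counts as about the same. For the second, going from B3LYP-D3(BJ)/def2-SVP to PBE0-D3(BJ)/def2-TZVP//B3LYP-D3(BJ)/def2-SVP, in electronic energy in the gas phase, raises the barrier, counted from the separated molecules, by 1.4 kcal/mol. For the third, going from B3LYP-D3(BJ)/def2-SVP to M06-2X/def2-TZVP//B3LYP-D3(BJ)/def2-SVP, in electronic energy in the gas phase, raises the barrier, counted from the separated molecules, by 5.8 kcal/mol. And for the fourth, going from B3LYP-D3(BJ)/def2-SVP to ωB97X-D/def2-TZVP//B3LYP-D3(BJ)/def2-SVP, in electronic energy in the gas phase, raises the barrier, counted from the separated molecules, by 6.1 kcal/mol.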